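How high is the barrier of the step `C(=N\NC(Nc1ccccc1)=O)/c1c(cc(O)c([c:3]1)OC[CH:1]=[CH2:4])O>>[c:3]12[C@H:1](COc1c(O)cc(c2/C=N/NC(=O)Nc1ccccc1)O)[CH2:4]`? Read left to right, the step is a five-membered ring closure by an aryl radical onto an allyl group. In the reactant the radical centre is C3, a carbon of the benzene ring that bears no hydrogen. One neighbour of C3 carries the ether oxygen, and the other carries the side chain with the carbon-nitrogen double bond. Two hydroxyl groups and one ring hydrogen occupy the remaining positions of the ring. The oxygen bears a methylene group, and this group is bonded to C1, which carries one hydrogen and is doubly bonded to C4, the terminal methylene carbon.

One new bond is drawn: C1-C3 forms. C4-C1 falls to a single bond, and in the product the radical centre is C4, which stands outside the new ring. The product has a five-membered ring, fused to the benzene ring, with the ether oxygen as a member.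

How close do C1 and C3 stand at the transition state, and how far has the alkene bond stretched there? The computed geometry has C1-C3 of length 2.32 Å at the saddle and C4-C1 at 1.34 Å at the saddle point. For comparison, the alkene bond appears as C4-C1 at 1.32 Å at the path's reactant end. On the other side stand C4-C1 at 1.48 Å at the product end and C1-C3 at 1.52 Å in the path's last minimum.

How high is that saddle point, and where does the step finish? For the energies, barriers start from the reactant-side minimum, as gas-phase free energy (Grimme's treatment of low modes, 298 K, 1 atm). The neural network potential OrbMol v2 produced energies and coordinates. The ring closure has a 2.2 kcal/mol barrier. The step comes with a -31.9 kcal/mol reaction energy, from the first minimum to the last. A single initial conformer stands behind the barrier. The potential was built to copy ωB97M-V/def2-TZVPD.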